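`C[c:4]1[n:9][n:6][cH:8][n:10][n:7]1.C[Si](C)(C)C[C:11]#[CH:5]`

Let us start with what has to be made: C4-C5 and C8-C11 are the two new bonds in `C[c:4]1[n:9][n:6][cH:8][n:10][n:7]1.C[Si](C)(C)C[C:11]#[CH:5]>>C[Si](C)(C)C[C:11]1=[CH:5][C@@:4]2(C)[N:9]=[N:6][C@@H:8]1[N:10]=[N:7]2`. As drawn, nothing is cut outright. Around the azine ring, C4-N7, C4-N9, N6-C8 and N10-C8 each drop to a single bond, while N7-N10 and N9-N6 each rise to a double bond. C5-C11 goes from a triple bond to a double bond. C4 carries the methyl group and C8 its hydrogen; they stand opposite each other in the ring, so the two alkyne carbons end up as a bridge between them. C5 is the terminal alkyne carbon, and C11 bears the trimethylsilylmethyl group.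

As drawn, from left to right, this step is a Diels-Alder reaction of an azine with an alkyne.

How high is the saddle point on this path? And how much does that height depend on the kind of energy we quote?

We fix our convention now: the level is ωB97M-V/def2-TZVP//B3LYP-D3(BJ)/def2-SVP in the gas phase, the energies are given in electronic energy and a barrier is counted from the separated molecules, unless something else is named. On that footing the calculation gives a barrier of 16.6 kcal/mol in electronic energy above the separated molecules at ωB97M-V/def2-TZVP//B3LYP-D3(BJ)/def2-SVP in the gas phase.

Now we keep the same saddle point and walk through the kinds of energy. With zero-point energy we have a barrier of 18.2 kcal/mol in electronic energy with zero-point energy above the separated molecules at ωB97M-V/def2-TZVP//B3LYP-D3(BJ)/def2-SVP in the gas phase. On the geometry level, going from electronic energy to electronic energy with zero-point energy at B3LYP-D3(BJ)/def2-SVP in the gas phase raises the barrier, counted from the separated molecules, by 1.6 kcal/mol.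

Enthalpy is our next stop, and there the saddle point shows a barrier of 17.2 kcal/mol in enthalpy above the separated molecules at ωB97M-V/def2-TZVP//B3LYP-D3(BJ)/def2-SVP in the gas phase. Going from electronic energy to enthalpy at B3LYP-D3(BJ)/def2-SVP in the gas phase moves the barrier, counted from the separated molecules, by 0.6 kcal/mol: the two values count as about the same.

The free energy of activation is the Gibbs energy of the saddle point, its reactive mode left out, minus that of the reactants in their standard state.

The harmonic treatment comes to a barrier of 34.0 kcal/mol in free energy (harmonic, 1 atm) above the separated molecules at ωB97M-V/def2-TZVP//B3LYP-D3(BJ)/def2-SVP in the gas phase. Going from electronic energy to free energy (harmonic, 1 atm) at B3LYP-D3(BJ)/def2-SVP in the gas phase raises the barrier, counted from the separated molecules, by 17.4 kcal/mol.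

Treating the low modes after Grimme, we arrive at a barrier of 33.5 kcal/mol in free energy (low modes after Grimme, 1 atm) above the separated molecules at ωB97M-V/def2-TZVP//B3LYP-D3(BJ)/def2-SVP in the gas phase.

The standard state is the remaining choice on our board. The harmonic treatment now stands at a barrier of 32.1 kcal/mol in free energy (harmonic, 1 M) above the separated molecules at ωB97M-V/def2-TZVP//B3LYP-D3(BJ)/def2-SVP in the gas phase. The Grimme treatment stands at a barrier of 31.6 kcal/mol in free energy (low modes after Grimme, 1 M) above the separated molecules at ωB97M-V/def2-TZVP//B3LYP-D3(BJ)/def2-SVP in the gas phase.

Where does the step lead?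

The path ends with a reaction energy of -33.1 kcal/mol in electronic energy between the minima at the two ends of the path at ωB97M-V/def2-TZVP//B3LYP-D3(BJ)/def2-SVP in the gas phase.

We also have a reaction energy of -31.7 kcal/mol in electronic energy between the minima at the two ends of the path at B3LYP-D3(BJ)/def2-SVP in the gas phase.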